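`[H]/N=[CH:2]\[N:1](O)/[C:8](N)=[CH:4]/N`

Let us draw the ring on the board before anything else: N1, C2, C4 and C8, the four atoms in which all the bonds change. In the reactant `[H]/N=[CH:2]\[N:1](O)/[C:8](N)=[CH:4]/N` three sides of that ring are already bonds. N1 carries the hydroxyl group and is joined both to C2, the carbon of the imine end, and to C8, the carbon that bears an amino group. C8 in turn is doubly bonded to C4, which bears an amino group of its own. The fourth side, from C2 to C4, is open.

Now the product, `[H]/N=[CH:2]\[CH:4](N)/[C:8](N)=[N:1]\O`. The imine carbon has moved across the ring. C2-C4 forms, N1-C2 breaks, C8-C4 drops to a single bond and N1-C8 rises to a double bond, which leaves N1 as the nitrogen of an oxime. So the imine group walks from nitrogen to carbon, and the double bond shifts over by one position as it goes.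

That gives us our questions. Do the bond that is made and the bond that is lost change hand in hand, or one after the other? Where on the way does the transition state lie? And how high is it?

Two conventions before we follow the path. For the bonds, the bond orders are of Wiberg's kind, in the IAO basis. For the energies, unless something else is named, an energy here is an electronic energy at B3LYP-D3(BJ)/def2-SVP in the gas phase, and a barrier is counted from the minimum at the reactant end of the path.

We start at the top of the path, and what we want to see there is how the imine carbon C2 stands between the nitrogen it belongs to in the reactant and the carbon it belongs to in the product. In the calculation, 32% into the stretch of the path in which the bonds change, the electronic energy at B3LYP-D3(BJ)/def2-SVP in the gas phase stands at 56.8 kcal/mol above the minimum at the reactant end of the path; C2-C4 is 2.45 Å long (bond order 0.08), N1-C2 is 1.92 Å long (0.39). This is the saddle point itself: the transition state comes at 32% of the stretch of the path in which the bonds change.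

The height, then. Along this path the climb comes out as a 56.8 kcal/mol barrier in electronic energy above the minimum at the reactant end of the path at B3LYP-D3(BJ)/def2-SVP in the gas phase. A single-point energy on the same geometries yields a 59.6 kcal/mol barrier in electronic energy above the minimum at the reactant end of the path at ωB97M-V/def2-TZVP//B3LYP-D3(BJ)/def2-SVP in the gas phase.

With the two lengths and the two bond orders of the saddle point on the board, we can take up the question of sequence. As computed, along the path C2-C4 lags behind N1-C2. We can pin each of the two changes to its place on the path as well: N1-C2 is half changed at 27% of the stretch of the path in which the bonds change, while C2-C4 is half changed at 78% of that stretch.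

What does that mean for the form of the whole path? Is there a resting place for a molecule in which C2 belongs to neither neighbour? According to the calculation, the path runs in two stages through a single transition state, with no minimum between them.

What remains is the product end. There we look at the same two distances once again, and at where the energy stands once the imine carbon has arrived at C4. Close to the end of the bond changes we find this: 99% into the stretch of the path in which the bonds change, the electronic energy at B3LYP-D3(BJ)/def2-SVP in the gas phase stands at 13.9 kcal/mol above the minimum at the reactant end of the path; C2-C4 is 1.64 Å long (bond order 0.87), N1-C2 is 2.69 Å long (0.03).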